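`[Pd+:3]<-1<-2(<-[CH2:6]=[CH:4]2C#N)(<-[P:1](C)(c2ccccc2[P:5]1(C)C)C)[c:2]1cc(ccc1)CNC1CCN(CC1)Cc1ccccc1`

Two phosphorus atoms P1 and P5, the aryl carbon C2 and the alkene carbons C4 and C6 sit next to palladium Pd3 in this cationic aryl palladium complex of acrylonitrile: `[Pd+:3]<-1<-2(<-[CH2:6]=[CH:4]2C#N)(<-[P:1](C)(c2ccccc2[P:5]1(C)C)C)[c:2]1cc(ccc1)CNC1CCN(CC1)Cc1ccccc1>>[Pd+:3]<-12(<-[P:1](C)(c3c([P:5]1(C)C)cccc3)C)<-[c:2]1(cc(CNC3CCN(CC3)Cc3ccccc3)ccc1)[CH2:6][C@@H:4]2C#N`. Behind energies and structures stands OrbMol v2, which is a neural network potential. In the starting complex Pd3 holds bis(dimethylphosphino)benzene. Arrows in the drawing mark atoms through which ligands lend electrons to the metal, and neighbouring carbons with arrows are held side-on as one unit. The step is the shift of an aryl carbon from cationic palladium to a bound alkene. Let us read the aryl group first: C2 belongs to a benzene ring, and that ring carries a methylene linked through an amine nitrogen to a piperidine ring, whose own nitrogen holds a benzyl group. On the alkene, C4 holds the nitrile group and C6 is the terminal methylene. As drawn, C2-C6 forms, Pd3-C6 breaks, Pd3-C2 loosens, Pd3-C4 becomes a full single bond and C4-C6 drops from a double to a single bond. The drawing also makes C4 a stereocentre in the final form, with Pd3, C6, the nitrile group and one hydrogen around it.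

The drawing leaves some things open, and we put them on the board as questions. How does the alkene lie against the other ligands at the start? The alkene starts in the plane of the other ligands, so no turn from an upright form is in the barrier. Which groups stand across the metal from one another? At the start C2 stands across Pd3 from P1, at the end C4 from P5; rearranged forms were left out. What becomes of C2 once C6 has joined it? At the end C2 still fills a site on Pd3, and the drawing gives this looser hold as an arrow. What charge does the complex carry, and what stands beside it? The complex is a singly charged cation, computed without a counterion.

Now we let the distances tell the shape, taking the new bond first. In the starting form C2-C6 is 2.63 Å, at the top of the barrier 2.11 Å, in the final form 1.52 Å. Next come the contacts of the metal with those carbons. In the starting form Pd3-C2 is 2.07 Å, at the top of the barrier 2.12 Å. Pd3-C6 passes from 2.31 Å through 2.30 Å at the top of the barrier to 2.72 Å. We follow C4 as well. Pd3-C4 runs from 2.15 Å at the top of the barrier to 2.09 Å in the final form. At the top of the barrier C4-C6 is 1.42 Å; it is 1.37 Å in the starting form and 1.53 Å in the final form. We read the chelate ring last. Pd3-P1 moves from 2.35 Å in the starting form to 2.30 Å at the top of the barrier and to 2.24 Å in the final form. At the top of the barrier Pd3-P5 stands at 2.29 Å; it is 2.27 Å in the starting form and 2.35 Å in the final form. In the starting form the angle P1-Pd3-P5 is 86°, at the top of the barrier 85°, in the final form 85°.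

OrbMol v2 was fitted to ωB97M-V/def2-TZVPD, and a small network taught at this level on like steps corrected its electronic energies. We turn now to the energies. The zero is the starting minimum, in gas-phase electronic energy. The path passes through a saddle point 3.6 kcal/mol above the start. The path was traced from a single starting conformer. The end lies 31.3 kcal/mol below the start. The final form faces a barrier of 34.9 kcal/mol for the way back. The earlier and later steps of the cycle were not computed.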